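Let us put the step on the board and read it slowly: `C[Si:8](C)(C)[N:2](c1cccc([N+](=O)[O-])c1)[CH:1]=[O:5]>>C[Si:8](C)(C)[O:5]/[CH:1]=[N:2]/c1cccc([N+](=O)[O-])c1`.

Seeing these structures, the forecaster pictured silicon bridging N2 and O5 in a pentacoordinate arrangement. The step drawn here, read from left to right, is a 1,3-shift of a silyl group from nitrogen to oxygen. We read the two sides together. On the left, Si8 is bonded to N2, and N2 also carries C1 and an aryl ring with a nitro group in the meta position. C1 is double-bonded to O5. On the right, Si8 is bonded to O5 and C1 is double-bonded to N2. So Si8-N2 breaks and Si8-O5 forms, N2-C1 rises to a double bond, and C1-O5 drops to a single bond.

The forecaster reasoned that the aryl ring would delocalize the nitrogen lone pair. It thought the nitro group would withdraw further density, so that nitrogen would be a poorer donor to silicon. The forecaster concluded that Si8-N2 would be easier to stretch. The carbonyl oxygen was expected to remain a good donor to silicon. The forecaster argued that a need to rehybridize at C1 would still cost energy, a mistaken premise since C1 is trigonal on both sides, and it inferred a figure for the barrier from these factors. Both bonds to silicon should be long at the transition state, and the forecaster expected the oxygen contact to be slightly shorter at the same degree of bonding. With both partial bonds similarly extended and N2-C1 and C1-O5 near their midpoints, the transition state should be central.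

Now we go to the calculation, which finds a saddle point with a single imaginary frequency of 201i cm-1. The path runs in one stage. We look at the motion there: Si8-O5 makes up 70% of the stretching of the two forming and breaking bonds in the imaginary mode, and Si8-N2 makes up 30% of the stretching of the two forming and breaking bonds in the imaginary mode.

On the nitrogen side, we go from an Si8-N2 distance of 1.83 Å at the reactant end of the path to an Si8-N2 distance of 2.09 Å at the transition state. The forecast of 2.05 Å for Si8-N2 came out 0.04 Å too short, which counts as a hit.

Turning to the oxygen side, we write down an Si8-O5 distance of 1.74 Å at the product end of the path and an Si8-O5 distance of 2.06 Å at the transition state. The forecast of 2.00 Å for Si8-O5 came out 0.06 Å too short, which counts as a hit.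

Next, we ask how far the bonds have come. Bond orders are Wiberg bond orders in the IAO basis and charges are IAO charges, at B3LYP-D3(BJ)/def2-SVP. Around silicon we have an Si8-O5 bond order of 0.36 at the transition state and an Si8-N2 bond order of 0.42. Around carbon we have an N2-C1 bond order of 1.48 and a C1-O5 bond order of 1.42. In terms of progress, Si8-O5 has made 52% of its change in bond order, and Si8-N2 has made 43% of its change in bond order. The two forming and breaking bonds have made 47% of their change in bond order on average. The blind forecast that the transition state would be central holds: this is a central transition state.

That leaves the energy, the last column on our board. Unless something else is named, an energy here is an electronic energy at ωB97M-V/def2-TZVP on geometries from B3LYP-D3(BJ)/def2-SVP in the gas phase, and a barrier is counted from the reactant at its lowest located minimum. For the step as a whole, the calculation gives a reaction energy of -0.3 kcal/mol in electronic energy between the separate, relaxed molecules of the two sides at ωB97M-V/def2-TZVP//B3LYP-D3(BJ)/def2-SVP in the gas phase. The climb itself comes out as a barrier in electronic energy above the reactant at its lowest located minimum at ωB97M-V/def2-TZVP//B3LYP-D3(BJ)/def2-SVP in the gas phase that comes to 18.7 kcal/mol. The blind forecast of 25.0 kcal/mol for the barrier in electronic energy above the reactant at its lowest located minimum at ωB97M-V/def2-TZVP//B3LYP-D3(BJ)/def2-SVP in the gas phase came out 6.3 kcal/mol too high.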